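A: We start at the reactant end of the path, with `C[SiH2:8][CH2:7]/[CH:5]=[CH:4]/C1CCCC1`.
B: Read me the atoms.
A: Si8 carries a methyl group and two hydrogens and is bonded to C7, a methylene carbon. C7 is bonded to C5, and C5 stands in a double bond to C4. C4 carries the cyclopentyl ring. Si8 and C4 are not bonded to each other on this side.
B: Now give the whole step, both sides of the arrow.
A: The step is `C[SiH2:8][CH2:7]/[CH:5]=[CH:4]/C1CCCC1>>C[SiH2:8][C@@H:4](C1CCCC1)[CH:5]=[CH2:7]`. On the right, Si8 is bonded to C4, which still carries the cyclopentyl ring and is bonded to C5. C5 stands in a double bond to C7, now a methylene end.
B: Give it its name.
A: The step drawn here, read from left to right, is a 1,3-silyl shift of an allylsilane.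
B: Then name the bonds that change, going by the drawing alone.
A: Si8-C4 forms and Si8-C7 breaks. C7-C5 rises to a double bond, and C5-C4 drops to a single bond. The methyl group and the two hydrogens stay on Si8 on both sides of the arrow, and the cyclopentyl ring stays on C4. Across the arrow the three carbons C7, C5 and C4 stay joined in one chain, and Si8 moves from one end of that chain to the other.
B: Fix our terms, then, for the path from here on.
A: For all that comes, unless something else is named, an energy here is an electronic energy at B3LYP-D3(BJ)/def2-SVP in the gas phase, and a barrier is counted from the minimum at the reactant end of the path. In the same way, by bond order is meant the Wiberg bond order in the IAO basis, by charge the IAO charge.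
B: Where does the transition state lie?
A: The transition state lies at 52% of the stretch of the path in which the bonds change. Along the path the bonds change in one stage.
B: And how far have the bond changes come there?
A: Judged by how far the bond changes have come at the transition state, 51% on average (under 40% early, over 60% late), the transition state is central; the per cent of the stretch says where it lies on the way, which is another measure.
B: Look at Si8 there, between C4 and C7. What do Si8-C4 and Si8-C7 show at that point, and how high does it stand?
A: At 52% of the stretch of the path in which the bonds change the electronic energy at B3LYP-D3(BJ)/def2-SVP in the gas phase is 49.7 kcal/mol above the minimum at the reactant end of the path, with Si8-C4 at 2.32 Å (bond order 0.27), Si8-C7 at 2.35 Å (0.26).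
B: And the barrier, stated as such?
A: The calculation finds a barrier in electronic energy above the minimum at the reactant end of the path at B3LYP-D3(BJ)/def2-SVP in the gas phase that comes to 49.7 kcal/mol. Beside it stands a barrier in electronic energy above the minimum at the reactant end of the path at ωB97M-V/def2-TZVP//B3LYP-D3(BJ)/def2-SVP in the gas phase that comes to 47.7 kcal/mol.
B: Stay with Si8 and follow the path on from the transition state. What do Si8-C4 and Si8-C7 show at the close of the stretch?
A: At 99% of the stretch of the path in which the bonds change the electronic energy at B3LYP-D3(BJ)/def2-SVP in the gas phase is 23.7 kcal/mol above the minimum at the reactant end of the path, with Si8-C4 at 1.98 Å (bond order 0.79), Si8-C7 at 2.87 Å (0.04). The point at 99% of that stretch is not the path's end: its energy stands 20.7 kcal/mol above the minimum at the product end of the path. The calculation gives a 3.0 kcal/mol reaction energy in electronic energy between the minima at the two ends of the path at B3LYP-D3(BJ)/def2-SVP in the gas phase.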